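The forecaster could see the structures and the bonds that change; it could see no number of the calculation, and so nothing of how tall the step is or how the atoms stand at its top. What does the drawing itself settle? The step as drawn is `C/[C:1]([C:3](C(F)(F)F)=[CH2:7])=[CH:4]/[CH3:2]>>C/[C:1](=[C:3](\C(F)(F)F)[CH3:7])[CH:4]=[CH2:2]`.

As drawn, from left to right, this step is a [1,5]-sigmatropic hydrogen shift.

Read from the structures, C2 is a methyl carbon bearing H2, and it is joined to C4. C4 is doubly bonded to C1, which carries a methyl group and is singly bonded to C3. C3 bears the trifluoromethyl group and is doubly bonded to the methylene end, C7. In the drawing H2-C2 breaks, H2-C7 forms, C2-C4 rises to a double bond, C1-C3 rises to a double bond, C4-C1 drops to a single bond and C3-C7 drops to a single bond. That much is given. Three things stay open: how tall the barrier is, how long H2-C7 and H2-C2 are at the transition state, and where that point lies between the two ends.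

The forecaster reasoned that the reactant had a trisubstituted and a disubstituted double bond, and that the product had a tetrasubstituted and a monosubstituted one. The forecaster concluded that the totals matched, and that the step should be close to thermoneutral. The forecaster reasoned that the barrier would stem from a hydrogen shared between two carbons in a distinctly nonlinear geometry, and that the ordering of the ring would add a little in free energy. The forecaster expected a nearly symmetric transition state in a central position, because the step should be close to thermoneutral. It expected H2-C7 and H2-C2 to be stretched alike, with the breaking H2-C2 marginally longer than the forming H2-C7.

How tall is the barrier, then? Unless something else is named, an energy here is a free energy (harmonic, 1 atm) at M06-2X/def2-TZVP on geometries from B3LYP-D3(BJ)/def2-SVP in the gas phase and a barrier is counted from the minimum at the reactant end of the path. The calculation gives a 36.7 kcal/mol barrier above the minimum at the reactant end of the path, in free energy (harmonic, 1 atm) at M06-2X/def2-TZVP//B3LYP-D3(BJ)/def2-SVP in the gas phase. The blind forecast of 35.5 kcal/mol for the barrier in free energy (harmonic, 1 atm) above the minimum at the reactant end of the path at M06-2X/def2-TZVP//B3LYP-D3(BJ)/def2-SVP in the gas phase proved 1.2 kcal/mol too low, which counts as a hit. The same path carries a reaction energy that comes to 1.0 kcal/mol between the minima at the two ends of the path, in free energy (harmonic, 1 atm) at M06-2X/def2-TZVP//B3LYP-D3(BJ)/def2-SVP in the gas phase.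

Is there a single motion that carries the atoms over the top, and what does it consist of? The optimised structure has a single imaginary frequency of 1587i cm-1. H2-C7 makes up 51% of the stretching of the two forming and breaking bonds in the imaginary mode, and H2-C2 makes up 49% of the stretching of the two forming and breaking bonds in the imaginary mode.

What are the two partial bonds like in length? As a reference for the stretch, the computed minima have H2-C2 measuring 1.10 Å at the reactant end of the path and H2-C7 measuring 1.10 Å at the product end of the path. The optimised geometry shows H2-C7 measuring 1.40 Å at the transition state. The forecast of 1.40 Å for H2-C7 proved exactly right, which counts as a hit. The partner in the shared hydrogen comes next, with H2-C2 measuring 1.43 Å. The forecast of 1.42 Å for H2-C2 proved 0.01 Å too short, which counts as a hit.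

Lengths alone give no count of the bonding that remains, so what has to be known next is the electronic side. Charges are IAO charges and bond orders are Wiberg bond orders in the IAO basis, at B3LYP-D3(BJ)/def2-SVP. Around the shared hydrogen the calculation finds a bond order of 0.47 for H2-C7 at the transition state and a bond order of 0.46 for H2-C2. In the carbon chain the same geometry holds a bond order of 1.38 for C2-C4 and a bond order of 1.38 for C1-C3. Beside them stand a bond order of 1.45 for C4-C1 and a bond order of 1.36 for C3-C7.

Does the migrating atom change its charge on the way across? The computed values are H2 with a charge of 0.14 e at the reactant end of the path and H2 with a charge of 0.15 e at the transition state. The carbon that gives up H2 has C2 with a charge of -0.39 e at the reactant end of the path, next to C2 with a charge of -0.33 e at the transition state. The receiving carbon has C7 with a charge of -0.26 e at the reactant end of the path, next to C7 with a charge of -0.34 e at the transition state.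

How far has each changing bond travelled by the top of the path? H2-C7 has covered 50% of the way to its product bond order, and H2-C2 has covered 53% of the way to its product bond order. On average the two forming and breaking bonds stand at 51% of their change in bond order. H2-C2 and H2-C7 are about equally far along at the transition state. Along the path the bonds change in one stage. Concerning the place of this point between the two ends, the blind forecast that the transition state would be central holds: this is a central transition state.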